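Let us start at the board with what the two paths share, which is the pair of starting molecules: `C1CC[CH:4]=[N+:9]([O-:1])C1` and `COC[C:7]#[C:2]C`. The first is a six-membered ring with a double bond from C4 to N9, a formal positive charge on N9, and O1 on N9 with a formal negative charge. The second is an alkyne whose triple bond joins C7, which carries the methoxymethyl group, to C2, which carries the methyl group. Whichever way the two meet, C4 and O1 each take a new bond to an alkyne carbon, and at the transition state the reacting atoms form a ring of five atoms.

The fork is the question of which alkyne carbon goes to which end. We draw path 2 as `C1CC[CH:4]=[N+:9]([O-:1])C1.COC[C:7]#[C:2]C>>COC[C:7]1=[C:2](C)[O:1][N:9]2CCCC[C@H:4]21`. Here C4-C7 forms and O1-C2 forms, and we arrive at `COC[C:7]1=[C:2](C)[O:1][N:9]2CCCC[C@@H:4]12`, with the methyl group on the carbon that holds O1. We draw path 1 as `C1CC[CH:4]=[N+:9]([O-:1])C1.COC[C:7]#[C:2]C>>COC[C:7]1=[C:2](C)[C@H:4]2CCCC[N:9]2[O:1]1`. Here C4-C2 forms and O1-C7 forms, and we arrive at `COC[C:7]1=[C:2](C)[C@H:4]2CCCC[N:9]2[O:1]1`, with the methoxymethyl group on the carbon that holds O1. On both paths C4-N9 drops to a single bond and C2-C7 drops to a double bond.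

That leaves us some open questions. How far have the new bonds come at each transition state? How high does each path reach from the common starting point? And where do the two transition states differ?

We begin with the bonds, and we need one convention for them: by bond order is meant the Wiberg bond order in the IAO basis, by charge the IAO charge, at B3LYP-D3(BJ)/def2-SVP. Take path 2: C4-C7 has covered 32% of the way to its product bond order at the transition state of path 2, and O1-C2 has covered 29% of the way to its product bond order. Now take path 1: C4-C2 has covered 33% of the way to its product bond order at the transition state of path 1, and O1-C7 has covered 29% of the way to its product bond order.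

Next we turn to the energies, and we fix their convention too: the setting, unless another is named: electronic energy, ωB97M-V/def2-TZVP//B3LYP-D3(BJ)/def2-SVP, the gas phase, with a barrier measured from the separated molecules. For the two heights, the calculation has this result: the barrier in electronic energy above the separated molecules at ωB97M-V/def2-TZVP//B3LYP-D3(BJ)/def2-SVP in the gas phase on path 2, 9.4 kcal/mol, and that on path 1, 10.1 kcal/mol, are about the same. Set side by side, the barrier in electronic energy above the separated molecules at ωB97M-V/def2-TZVP//B3LYP-D3(BJ)/def2-SVP in the gas phase of path 1 and that of path 2 lie 0.7 kcal/mol apart, which counts as about the same. Path 2 and path 1 lie too close to name a winner.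

So we go back to the two transition states and ask one thing at a time. Where does each stand along its path? The transition state is early in both paths. Is one new bond out in front on path 2? At the transition state of path 2, C4-C7 and O1-C2 are about equally far along.

What about the atoms of the ring partner? The two paths are about the same in the charge on C4 and the charge on O1, all at the transition state. The alkyne carbons are the atoms that trade partners between the paths, so we write their charges side by side. Path 2 shows a charge of -0.16 e on C7 at the transition state of path 2, beside a charge of 0.03 e on C2. Path 1 shows a charge of -0.11 e on C2 at the transition state of path 1, beside a charge of -0.02 e on C7.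

What about the two products on the board? The reaction energy in electronic energy between the separate, relaxed molecules of the two sides at ωB97M-V/def2-TZVP//B3LYP-D3(BJ)/def2-SVP in the gas phase on path 2, -49.9 kcal/mol, and that on path 1, -49.5 kcal/mol, are about the same. We close with one further look at the two barriers: the barrier in electronic energy above the separated molecules at B3LYP-D3(BJ)/def2-SVP in the gas phase on path 2, 4.7 kcal/mol, and that on path 1, 5.2 kcal/mol, are about the same.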